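`O=[C:3](O)[C:4](O)(O)[CH2:7][OH:6]`

You have a carboxylic acid group whose carbon is C3, joined to C4, a carbon that carries two hydroxyl groups, and C4 is joined in turn to C7, a methylene carbon bearing the hydroxyl oxygen O6: `O=[C:3](O)[C:4](O)(O)[CH2:7][OH:6]>>O[C:4](O)=[CH2:7].O=[C:3](O)[OH:6]`. What changes in this step is this: a carbon-oxygen bond forms, a carbon-carbon bond breaks, a carbon-oxygen bond breaks and a carbon-carbon single bond becomes a double bond; the class of this step holds steps that start from one molecule, taken from two public data sets and computed anew, that share one pattern of such changes with it. For the class it counts which bonds change and which of them share an atom, nothing else in the molecule; no member has more than 10 non-hydrogen atoms.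

What is the starting molecule, then? It is a three-carbon acid in which every carbon bears oxygen. C4 has no hydrogen on it, only its two hydroxyl groups and its two carbon neighbours. Where does O6 end up? Read the right-hand side: O6 stands on C3 there, and you can see that C3-O6 forms and C7-O6 breaks. Which carbon-carbon bond is cut? C4-C3 breaks, and this parts the acid carbon from the chain. C4-C7 rises to a double bond. At the saddle point the reacting atoms C3, C4, C7 and O6 form a ring of four atoms. What is new on the right? One molecule has become two: C3 now bears three oxygens, in carbonic acid `O=C(O)O`, and C4 and C7 are the two doubly bonded carbons of `[CH2:7]=[C:4](O)O`, a diol of ethene with both its hydroxyl groups on C4.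

Geometries from B3LYP-D3(BJ)/def2-SVP; on them electronic energies in the gas phase, barriers from the minimum at the reactant end of the path. This step's barrier reads 69.0 kcal/mol at B3LYP/def2-SVP and 68.7 kcal/mol at B3LYP-D3(BJ)/def2-SVP, a move by -0.3 kcal/mol. Of its class 343 steps are computed alike: for them that move has a median of -0.1 kcal/mol, and eight of ten lie between -0.8 kcal/mol and +0.4 kcal/mol: this step lies inside that span. In the median the class hardly moves, by -0.1 kcal/mol: what matters is the allowance; the barrier at B3LYP-D3(BJ)/def2-SVP of a next step computed alike is estimated by its barrier at B3LYP/def2-SVP with the class's median added, give or take 0.7 kcal/mol: the sum lay that near in eight of ten or more of the steps counted. Taken as it is, this step's barrier at B3LYP/def2-SVP misses the one at B3LYP-D3(BJ)/def2-SVP by 0.3 kcal/mol; once the median is added the distance is 0.2 kcal/mol (the sum: 68.9 kcal/mol): within the allowance. This step is itself among the 343 steps counted.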